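In `Br[c:6]1[cH:9][cH:5]o[cH:3]1` a five-membered ring holds one oxygen and four carbons. The oxygen is flanked by C3 and C5, and the bromine sits on C6, the neighbour of C3. C9 lies between C6 and C5 and bears only hydrogen. In `[CH2:7]=[C:4](C)C=O` the alkene joins C4, which carries a methyl group and the aldehyde group, to the unsubstituted methylene end C7. The product `C[C@@:4]1(C=O)[CH2:7][C@@H:5]2[CH:9]=[C:6](Br)[C@H:3]1O2` requires that C5-C7 forms and that C3-C4 forms. C9-C6 rises to a double bond, while C7-C4 drops to a single bond. The ring oxygen then bridges C3 and C5 in a bicyclic frame, and C4 has four carbon neighbours. The reacting atoms make a ring of six atoms at the transition state, which is endo with the enal s-cis.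

The forecaster reasoned that the oxygen-containing ring would have to give up its cyclic stabilisation, and it reasoned that this loss would be the main cost. The forecaster thought that the methyl group on C4 would add to the barrier. The forecaster argued that the bromine next to C3 would draw some electron density from the diene carbons. The aldehyde group was expected to compensate in part by making the alkene a better acceptor. For the reaction energy the forecaster reasoned that two new single bonds would replace two pi bonds, and it thought that the lost stabilisation, the oxygen bridge and the substituted C4 would consume a large share of that gain.

A convention is needed before any value: unless something else is named, an energy here is an electronic energy at ωB97M-V/def2-TZVP on geometries from B3LYP-D3(BJ)/def2-SVP in the gas phase, and a barrier is counted from the separated molecules. The saddle point then stands at a barrier in electronic energy above the separated molecules at ωB97M-V/def2-TZVP//B3LYP-D3(BJ)/def2-SVP in the gas phase that comes to 21.2 kcal/mol. The blind forecast of 21.0 kcal/mol for the barrier in electronic energy above the separated molecules at ωB97M-V/def2-TZVP//B3LYP-D3(BJ)/def2-SVP in the gas phase was 0.2 kcal/mol too low, which counts as a hit. On the energy of the product side, the blind forecast of -14.0 kcal/mol for the reaction energy in electronic energy between the separate, relaxed molecules of the two sides at ωB97M-V/def2-TZVP//B3LYP-D3(BJ)/def2-SVP in the gas phase was 1.7 kcal/mol too low, which counts as a hit.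

The same saddle point carries other values once the kind of energy changes. As a start, going from electronic energy to electronic energy with zero-point energy at B3LYP-D3(BJ)/def2-SVP in the gas phase raises the barrier, counted from the separated molecules, by 1.3 kcal/mol. One level on, going from electronic energy to enthalpy at B3LYP-D3(BJ)/def2-SVP in the gas phase moves the barrier, counted from the separated molecules, by 0.6 kcal/mol, which counts as about the same. The standard state is the reference concentration or pressure at which every species is counted. With the thermal terms in the harmonic treatment, going from electronic energy to free energy (harmonic, 1 atm) at B3LYP-D3(BJ)/def2-SVP in the gas phase raises the barrier, counted from the separated molecules, by 14.6 kcal/mol. At the molar reference the calculation yields a barrier in free energy (harmonic, 1 M) above the separated molecules at ωB97M-V/def2-TZVP//B3LYP-D3(BJ)/def2-SVP in the gas phase that comes to 33.9 kcal/mol. A separate handling of the low modes leaves a barrier in free energy (low modes after Grimme, 1 atm) above the separated molecules at ωB97M-V/def2-TZVP//B3LYP-D3(BJ)/def2-SVP in the gas phase that comes to 36.3 kcal/mol.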